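For the step `c1(cccc(c1)S(N1CCN(CC1)C[C@@H](Nc1ncnc2[c:8](C)[cH:7]sc12)C)(=O)=O)C.[CH3:1]>>O=S(c1cccc(c1)C)(N1CCN(C[C@H](C)Nc2c3S[C@H:7]([CH3:1])[C:8](c3ncn2)C)CC1)=O`, which bonds change, what does the transition state look like, and what is the barrier? C7-C1 has to form, between ring carbon C7 of the substrate and C1 of the methyl radical, and no bond breaks as drawn. C8-C7 falls to a single bond. The step is an addition of a small carbon radical to a carbon of a five-membered aromatic ring.

The five-membered ring holds one sulfur and shares two carbons with a six-membered ring that has two nitrogens. C7 carries one hydrogen and is bonded to the ring sulfur. C8 carries a methyl group and is bonded to a carbon shared by both rings. The side chain with the sulfonyl group stands on the other ring through a nitrogen, and is bonded to neither C7 nor C8. In the product C7 bears the new methyl group, its hydrogen and the sulfur, while C8, with three bonds, is the radical carbon.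

How long is C7-C1 at the saddle, and what has happened to C8-C7 there? The substrate has C8-C7 measuring 1.35 Å at the path's reactant end. Against that stand C7-C1 measuring 2.25 Å at the saddle point and C8-C7 measuring 1.38 Å at the transition state. Beside these come C7-C1 measuring 1.53 Å at the product end of the path and C8-C7 measuring 1.50 Å at the path's product end.

How high is the barrier, and where does the step come out? In what comes next, the measure is gas-phase electronic energy, from the separate molecules. Energies and coordinates were taken from OrbMol v2, which is a neural network potential. This step has a 6.9 kcal/mol barrier. It comes with a reaction energy of -29.1 kcal/mol between the isolated, relaxed molecules of the two sides. The barrier rests on one starting conformer. The potential was trained to match ωB97M-V with def2-TZVPD. The energy of the separated reactants was raised by four tenths of a kcal/mol, a shift fitted to DFT on steps of this kind.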